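In `[CH:4]#[N+:8][NH-:6].CN(C)[CH:9]=[CH2:5]>>CN(C)[C@@H:9]1[CH:4]=[N:8][NH:6][CH2:5]1`, the bonds to be made are C4-C9 and N6-C5; what has to give way is the triple bond C4-N8, a double bond in the product, and the double bond C9-C5, which drops to a single bond. The step drawn here, read from left to right, is a 1,3-dipolar cycloaddition of a nitrile imine to an alkene.

What is the nitrile imine as drawn? It is a chain of three atoms: C4, N8 and N6. C4 carries one hydrogen and is joined to N8 by the triple bond. N8 bears a positive formal charge and is joined by a single bond to N6, which bears a negative formal charge and one hydrogen. The chain carries no other substituent.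

What is the alkene as drawn? Its double bond joins C9 to C5. C5 is a methylene end with two hydrogens. C9 carries one hydrogen and a dimethylamino group, attached through its nitrogen.

Which atoms meet? C4, one end of the chain, is joined to C9, the carbon that bears the dimethylamino group. N6, the other end of the chain, is joined to the methylene end C5. At the saddle point the reacting atoms C4, N8, N6, C5 and C9 form a ring of five atoms.

What is new in the product? A five-membered ring of three carbons and two nitrogens is closed by C4-C9 and N6-C5, and both formal charges are gone. C9 now bears a hydrogen, the dimethylamino group, C4 and C5, and is drawn as a stereocentre of one configuration. N6 keeps its hydrogen, and C4 keeps its own.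

Both barriers are electronic energies in the gas phase, counted from the separated molecules, on geometries from B3LYP-D3(BJ)/def2-SVP. From B3LYP/def2-SVP to B3LYP-D3(BJ)/def2-SVP this step's barrier goes from 15.1 kcal/mol to 8.9 kcal/mol: by -6.2 kcal/mol. Its class, 173 steps computed alike, has a median of -6.6 kcal/mol for that change, with eight of ten from -7.9 kcal/mol to -5.7 kcal/mol: this step lies inside that span. A next step of this class computed alike: its barrier at B3LYP/def2-SVP plus the class's median, give or take 1.3 kcal/mol, is what to expect at B3LYP-D3(BJ)/def2-SVP: it held in eight of ten or more of these steps. For this step too the sum came within the allowance: 8.5 kcal/mol, 0.4 kcal/mol from its barrier at B3LYP-D3(BJ)/def2-SVP.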